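`FC(F)(F)/[C:3](=[CH:8]/[CH:7]=[CH2:9])[CH:5]=[CH2:2]>>FC(F)(F)[C:3]1=[CH:5][CH2:2][CH2:9][CH:7]=[CH:8]1`

`N#C/[C:3](=[CH:8]/[CH:7]=[CH2:9])[CH:5]=[CH2:2]>>N#C[C:3]1=[CH:5][CH2:2][CH2:9][CH:7]=[CH:8]1`

The two reactions drawn here belong to one class: read from left to right, each is a 6 pi electrocyclic ring closure.

The trifluoromethyl member and the cyano member start from the same open chain of six carbons, running C2, C5, C3, C8, C7, C9, with double bonds at C5-C2, C8-C3 and C9-C7. Each molecule is a substituted hexatriene, and the two ends of the chain, C2 and C9, are plain methylene carbons. The same thing happens to both. The chain ends join, and C9-C2 forms as the one new bond; no bond breaks outright. The double bonds shift around the new ring: C5-C2, C8-C3 and C9-C7 each drop to a single bond, while C3-C5 and C7-C8 each rise to a double bond. The one change between the two is the group on C3: a trifluoromethyl group in the trifluoromethyl member, a cyano group in the cyano member. C3 is an inner carbon of the chain. It takes no part in the new bond; it stands next to C5, which is bonded to C2. The products are cyclohexadienes, each a six-membered ring with two double bonds. In each product the group stands on C3, which is double-bonded to C5.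

A gap is called only where it is larger than 1.0 kcal/mol; for either member a barrier is the height above the reactant at its lowest located minimum; the barriers are given in electronic energy, in the gas phase; one set of geometries, from B3LYP-D3(BJ)/def2-SVP, serves both levels.

The trifluoromethyl member's barrier stands at 29.4 kcal/mol and the cyano member's at 30.3 kcal/mol at M06-2X/def2-TZVP; with 0.9 kcal/mol between the two, the barriers are too close to call.

At ωB97M-V/def2-TZVP one finds a barrier of 29.0 kcal/mol for the trifluoromethyl member and of 30.1 kcal/mol for the cyano member; the trifluoromethyl member's is the lower by 1.1 kcal/mol.

Between M06-2X/def2-TZVP and ωB97M-V/def2-TZVP the two barriers move by -0.4 kcal/mol (the trifluoromethyl member) and -0.2 kcal/mol (the cyano member); with its sign, as the cyano member's barrier less the trifluoromethyl member's, the gap reads +0.9 kcal/mol and then +1.1 kcal/mol: a move of 0.2 kcal/mol.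

Among 108 counted pairs that 88 reactions of the class form, a single barrier moves by a median of 0.2 kcal/mol, the gap of a pair by a median of 0.3 kcal/mol, signs left aside; eight of ten gaps stay within 0.4 kcal/mol; where the gap is called at M06-2X/def2-TZVP, in 64 pairs, the order holds at ωB97M-V/def2-TZVP in 50, turns in none and is too close to call in 14; this pair is among those counted.

As for a further pair of this class, what the gap is at M06-2X/def2-TZVP serves as the estimate at ωB97M-V/def2-TZVP, and eight of ten stay within 0.4 kcal/mol of that; a single barrier moves no further here than a gap: 0.2 kcal/mol in the median against 0.3 kcal/mol; how true either level is lies outside these numbers.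

Worked on this pair: a move of 0.2 kcal/mol, within the allowance of 0.4 kcal/mol; at M06-2X/def2-TZVP the two are too close to call; at ωB97M-V/def2-TZVP the trifluoromethyl member has the lower barrier.

How often such an estimate holds was counted on some computed cases of the class; for further cases it may hold less often.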